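`[CH:3]#[N+:5][O-:1].CC(=O)C1=CC(=O)[CH:2]=[CH:4]C1=O`

The ring in which the bonds change has five atoms: C3, N5 and O1 from one molecule, C2 and C4 from the other. The whole change is drawn as `[CH:3]#[N+:5][O-:1].CC(=O)C1=CC(=O)[CH:2]=[CH:4]C1=O>>CC(=O)C1=CC(=O)[C@H:2]2[O:1][N:5]=[CH:3][C@H:4]2C1=O`. As drawn, from left to right, this step is a 1,3-dipolar cycloaddition of a nitrile oxide to an alkene.

On the left, `[CH:3]#[N+:5][O-:1]` is a chain of three heavy atoms: C3 carries one hydrogen and is drawn with a triple bond to N5, N5 holds a positive formal charge, and O1 holds the negative one. The other molecule, `CC(=O)C1=CC(=O)[CH:2]=[CH:4]C1=O`, is a ring of six carbon atoms with two ketone groups in the ring and an acetyl group on a ring carbon. That ring has two carbon-carbon double bonds. One of them joins C2 to C4, each of which carries one hydrogen; the other bears the acetyl group and stays as drawn in `CC(=O)C1=CC(=O)[C@H:2]2[O:1][N:5]=[CH:3][C@H:4]2C1=O`. C4 stands next to the ring ketone that neighbours the acetyl-bearing carbon, and C2 stands next to the other ring ketone.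

On the right, O1, N5, C3, C4 and C2 close a new ring. Two bonds form, C3-C4 and O1-C2. C4-C2 drops to a single bond. C3-N5 is drawn as a triple bond on the left and as a double bond on the right.

Two conventions apply from here on. The setting, unless another is named: electronic energy, B3LYP-D3(BJ)/def2-SVP, the gas phase, with a barrier measured from the complex of the two partners. Bond orders are Wiberg bond orders in the IAO basis.

The pairs of atoms to watch are C3 with C4 and O1 with C2. In the calculation, the point at 4% of the stretch of the path in which the bonds change has an electronic energy at B3LYP-D3(BJ)/def2-SVP in the gas phase of 6.8 kcal/mol above the complex of the two partners, with 2.56 Å for C3-C4 (bond order 0.06), 2.58 Å for O1-C2 (0.05).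

How high is the saddle point that the path has to cross? The calculation finds a barrier that comes to 13.4 kcal/mol in electronic energy above the complex of the two partners at B3LYP-D3(BJ)/def2-SVP in the gas phase. Beside it stands a barrier that comes to 16.1 kcal/mol in electronic energy above the complex of the two partners at ωB97M-V/def2-TZVP//B3LYP-D3(BJ)/def2-SVP in the gas phase.

Where along the stretch does that saddle point lie? The transition state comes at 35% of the stretch of the path in which the bonds change.

How much of their change in bond order have C3-C4 and O1-C2 made there? The two forming bonds have made 29% of their change in bond order at the transition state, on average: by that measure (under 40% early, over 60% late) it is early; where it lies on the way, in per cent of the stretch, is another measure. Along the path the bonds change in one stage.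

Past the saddle point, the atoms to watch are still C3, C4, O1 and C2. The point at 49% of the stretch of the path in which the bonds change has an electronic energy at B3LYP-D3(BJ)/def2-SVP in the gas phase of 10.4 kcal/mol above the complex of the two partners, with 1.93 Å for C3-C4 (bond order 0.56), 2.23 Å for O1-C2 (0.35). From the point at 49% of that stretch the energy has 36.8 kcal/mol yet to fall to the minimum at the product end of the path. The step has a reaction energy of -26.4 kcal/mol in electronic energy between the minima at the two ends of the path at B3LYP-D3(BJ)/def2-SVP in the gas phase. This step's reaction energy is better taken from ωB97M-V/def2-TZVP, which on the same geometries gives -35.8 kcal/mol.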